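The step is drawn as `c1(ccccc1)COC1=C(OCc2ccccc2)C(=O)O/C1=C\Cn1c2[c:7]([Cl:8])nccc2nc1.C1[NH:4]CCC1>>C1CCC[NH+:4]1[c:7]1nccc2ncn(c12)C/C=C1\OC(C(OCc2ccccc2)=C1OCc1ccccc1)=O.[Cl-:8]`. On the left, C7 carries chlorine Cl8 and has two ring neighbours, a ring nitrogen and a ring-fusion carbon. That fusion carbon is bonded to the nitrogen that bears the side chain. The bicycle joins a six-membered ring holding one nitrogen to a five-membered ring holding two, and the side chain runs over two carbons to a five-membered lactone with two benzyloxy groups. The amine is a saturated five-membered ring. Its nitrogen N4 carries one hydrogen. On the right, N4 is bonded to C7 and holds its hydrogen and a formal positive charge, and Cl8 is a chloride anion. C7-N4 forms and C7-Cl8 breaks in the same step.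

What happens here is an attack by a neutral amine on a heteroaryl carbon that bears chlorine.

How high is the barrier of this step? Which kind of energy is meant by that number, and from which zero is it counted?

As a convention, gas-phase electronic energy is meant, counted from the separated molecules, unless noted. Geometries and energies are those of a neural network potential, OrbMol v2.

For the bare electronic energy, the calculation gives a barrier that comes to 13.2 kcal/mol in electronic energy above the separated molecules. The next kind of energy to place is free energy, and it comes with a treatment of low modes. In the treatment after Grimme, each vibration's entropy lies between that of a harmonic oscillator and that of a free rotor, the softer the vibration the closer to the rotor, while zero-point energy and enthalpy stay harmonic. In free energy this step has a barrier that comes to 29.2 kcal/mol in free energy (298 K and 1 atm, low modes treated after Grimme) above the separated molecules. Put as a shift, in free energy, the barrier counted from the separate molecules lies 16.0 kcal/mol above its value in electronic energy. The path was followed from a single initial conformer.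

Two partners are drawn, and that opens a second zero: the minimum that the pair forms. In electronic energy the step then has a barrier that comes to 23.0 kcal/mol in electronic energy above the partners' complex. Counting from the complex of the two partners instead of the separated molecules puts 9.8 kcal/mol on the electronic barrier. Free energy gives a barrier that comes to 24.9 kcal/mol in free energy above the partners' complex.

The step shows a -12.8 kcal/mol reaction energy in electronic energy from start to end of the path, the products staying together as an ion pair (a count that starts at the reactant complex). The potential imitates ωB97M-V in def2-TZVPD. A fit to DFT on like steps lowered the energy of the saddle point by three tenths of a kcal/mol.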